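Which bonds are made and broken in `C[C@:2]1([CH:6]=O)[CH:9]=[CH:7][CH:8]=[C:3]1c1ccccc1F>>C[C:2]1=[C:3](c2ccccc2F)[CH:8]=[CH:7][C@@H:9]1[CH:6]=O`? C6-C9 has to be made and C6-C2 has to be broken. As drawn, from left to right, this step is a [1,5]-sigmatropic shift of an acyl group around a cyclopentadiene ring.

The reactant `C[C@:2]1([CH:6]=O)[CH:9]=[CH:7][CH:8]=[C:3]1c1ccccc1F` has a ring of five carbon atoms, running C2, C3, C8, C7, C9 and back to C2. C2 is the one saturated ring atom and a stereocentre. It has four carbon neighbours: the ring atoms C3 and C9, a methyl group, and C6, the carbon of a formyl group. C6 bears one hydrogen and a doubly bonded oxygen, and it is the atom that changes its attachment. C3 bears an ortho-fluorophenyl group. C7, C8 and C9 each bear one hydrogen. The ring's two double bonds lie between C8 and C3 and between C9 and C7, and the single bond C7-C8 joins them.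

C2 has two ring neighbours, and C6 arrives on C9, the one that bears a hydrogen; C3, the neighbour with the aryl group, receives no new bond to C6. As C6-C2 breaks and C6-C9 forms, the ring's bonds change their order as well. C2-C3 rises to a double bond and C7-C8 rises to a double bond, while C9-C7 drops to a single bond and C8-C3 drops to a single bond.

In the product `C[C:2]1=[C:3](c2ccccc2F)[CH:8]=[CH:7][C@@H:9]1[CH:6]=O`, C9 is the saturated ring atom and the stereocentre, bearing a hydrogen and the formyl group, and C2 is left with its methyl group as a carbon of the new double bond to C3.

The geometries come from B3LYP-D3(BJ)/def2-SVP; the barriers, electronic energies in the gas phase, count from the reactant at its lowest located minimum. 26.7 kcal/mol at M06-2X/def2-TZVP, 27.8 kcal/mol at ωB97M-V/def2-TZVP: this step's barrier moves by +1.1 kcal/mol between the two. In its class, 60 steps computed alike, the same change comes to +1.5 kcal/mol in the median and to between +1.1 kcal/mol and +1.9 kcal/mol in eight of ten: this step lies at the lower edge of that span. In eight of ten or more of these steps the class's median, added to the barrier at M06-2X/def2-TZVP, gave the barrier at ωB97M-V/def2-TZVP to within 0.4 kcal/mol: on a next step of the class computed alike allow for that much. For this step the sum is 28.2 kcal/mol and the barrier at ωB97M-V/def2-TZVP 27.8 kcal/mol: 0.4 kcal/mol apart, within the allowance.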